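The forecaster thought the alkene in front of you would be only weakly activated. Here is the step as drawn: `COC(=O)C[N+:4](=[CH2:9])[O-:7].COC[CH:2]=[CH2:5]>>COC[C@H:2]1[CH2:9][N:4](CC(=O)OC)[O:7][CH2:5]1`. As drawn, from left to right, this step is a 1,3-dipolar cycloaddition of a nitrone to an alkene. Partner A is `[CH2:9]=[N+:4]([O-:7])CC(=O)OC`, which bears N4, O7 and C9, and partner B is `[CH2:5]=[CH:2]COC`, which bears C2 and C5.

Read the labels with me. What sits where? In partner A, N4 carries O7, the methylene end C9 and the chain with the ester group. In partner B, C2 carries the methoxymethyl group and C5 is the terminal methylene. Which bonds must form? C9-C2 and O7-C5, so a ring of five atoms closes in the product, with O7 bonded to N4. C9-N4 drops to a single bond, and so does C2-C5.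

Now put yourself in the forecaster's seat. How high should the barrier be? The forecaster reasoned that the barrier would start from the weak activation of the alkene and the unsubstituted C9. It reasoned that bonding C9 to the more substituted C2 would be the less favoured sense of addition and would raise the barrier somewhat. The forecaster expected counting from a weakly bound complex to raise it as well. What about the distances? The forecaster reasoned that C9 would have to reach the internal carbon C2 while O7 would reach the open terminal carbon C5. The two distances should then be fairly similar, with C9-C2 slightly longer. And the look of the transition state? The forecaster judged that a moderately exothermic step would have a central transition state.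

Now the calculation, one question at a time. What shape has the path? The path has a single stage. Go to the saddle point. The optimised structure has a C9-C2 distance of 2.18 Å at the transition state. The forecast of 2.22 Å for C9-C2 is 0.04 Å longer than the calculated value and counts as a hit. For the other forming bond, the same structure has an O7-C5 distance of 2.13 Å. The forecast of 2.15 Å for O7-C5 is 0.02 Å longer than the calculated value and counts as a hit. Where do these two bonds end up? The closed ring has a C9-C2 distance of 1.55 Å at the product end of the path and an O7-C5 distance of 1.43 Å. What motion carries you over the saddle point? The structure has a single imaginary frequency of 396i cm-1. Of the stretching of the two forming bonds in the imaginary mode, C9-C2 makes up 63%.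

Now for the electrons. Charges are IAO charges and bond orders are Wiberg bond orders in the IAO basis, at B3LYP-D3(BJ)/def2-SVP. Do the two partners trade charge at this point? The calculation shows a net charge of 0.00 e on partner A at the transition state and a net charge of 0.00 e on partner B at the transition state. What of the bonds themselves? The bond order of C9-C2 at the transition state, 0.39, and that of O7-C5, 0.35, are about the same. The bonds that were already there stand at a bond order of 1.36 for C9-N4 at the transition state, a bond order of 1.53 for C2-C5 and a bond order of 1.22 for N4-O7. How far along is the step, then? C9-C2 has made 39% of its change in bond order, and O7-C5 has made 36% of its change in bond order. The two forming bonds have made 38% of their change in bond order on average, with a synchronicity of 0.95 at the transition state. The blind forecast that the transition state would be central does not hold: the transition state is early.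

Now the energies. Unless something else is named, barriers are counted from the complex of the two partners and given in electronic energy, in the gas phase, at M06-2X/def2-TZVP//B3LYP-D3(BJ)/def2-SVP. What does it cost to bend the two partners into this shape? The electronic distortion energy of partner A at B3LYP-D3(BJ)/def2-SVP in the gas phase, 15.1 kcal/mol, is larger than that of partner B, 9.9 kcal/mol. And once the two partners meet? The 15.1 kcal/mol of electronic energy to distort partner A, the 9.9 kcal/mol of electronic energy to distort partner B and the electronic interaction energy of -19.6 kcal/mol between them add up to the barrier of 5.4 kcal/mol in electronic energy above the separated molecules at B3LYP-D3(BJ)/def2-SVP in the gas phase. The step as a whole comes out at a -31.8 kcal/mol reaction energy in electronic energy between the minima at the two ends of the path at M06-2X/def2-TZVP//B3LYP-D3(BJ)/def2-SVP in the gas phase. One question remains: how high is the climb? The calculation arrives at a barrier of 15.9 kcal/mol in electronic energy above the complex of the two partners at M06-2X/def2-TZVP//B3LYP-D3(BJ)/def2-SVP in the gas phase. The blind forecast of 19.0 kcal/mol for the barrier in electronic energy above the complex of the two partners at M06-2X/def2-TZVP//B3LYP-D3(BJ)/def2-SVP in the gas phase lies 3.1 kcal/mol over the calculated value. The path computed for this step runs through the exo saddle point, though the endo one is lower in energy.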